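A: Look at the drawn step: `N(c1cc(Cl)nc(Cl)c1)C(N(C[CH:8]=[CH2:4])c1[c:5]c(nc(c1)C)C)=O>>c1c(NC(=O)N2C[C@H:8]([c:5]3c2cc(nc3C)C)[CH2:4])cc(Cl)nc1Cl`. C5 is a ring carbon of the pyridine, flanked by a carbon with the urea nitrogen and a carbon with a methyl group. In the reactant it bears no hydrogen and carries the unpaired electron. C8 is the inner carbon of the allyl group on that urea nitrogen, and C4 is its terminal methylene.

B: Which bonds change?

A: C8-C5 forms and closes the ring. C4-C8 drops to a single bond, and in the product C4 carries the unpaired electron. In kind, the step is an attack of an aryl radical on an allyl group that makes a five-membered ring.

B: What would one expect from those structures?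

A: The forecaster pictured C5 as a very reactive and localized radical. It reasoned that trading a carbon-carbon pi bond for a strong bond to an aryl carbon would release much energy. The forecaster expected an early transition state with a long forming bond. It thought that freezing a few rotations around the allyl arm would add an entropic penalty to the barrier.

B: What does the calculation give for the two bonds?

A: The reactant has a C4-C8 separation of 1.32 Å at the path's reactant end. Beside it stand C8-C5 at 2.29 Å at the saddle point and C4-C8 at 1.35 Å at the saddle point. The forecast of 2.32 Å for C8-C5 came out 0.03 Å too long. Completing the set are C8-C5 at 1.52 Å at the path's product end and C4-C8 at 1.48 Å in the path's last minimum.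

B: How large is the barrier?

A: Both energies and geometries were taken from a neural network potential named OrbMol v2. Gas-phase free energy (298 K, 1 atm, low modes treated after Grimme) is meant, counted from the reactant-side minimum. The step has a barrier that comes to 2.5 kcal/mol. The blind forecast of 6.5 kcal/mol for the barrier was 4.0 kcal/mol too high. The path began from one starting conformer.

B: And where does the step finish?

A: Its balance is a -33.9 kcal/mol reaction energy between the path's two minima. The potential was trained to match ωB97M-V/def2-TZVPD.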